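We start with the drawing on the board: `C[CH:6]=[N+:2]=[N-:5].CN(C)C(=O)[CH:3]=[C:8](C)C>>CN(C)C(=O)[C@@H:3]1[C@@H:6](C)[N:2]=[N:5][C:8]1(C)C`. On the left, C6 carries a methyl group and a hydrogen and is bonded to N2, and N2 is bonded to the terminal N5. In the other molecule, C3 carries a hydrogen and the dimethylamide group, whose carbonyl carbon sits right next to C3. C8, at the other end of the double bond, carries two methyl groups. Partner A is `C[CH:6]=[N+:2]=[N-:5]`, which bears N2, N5 and C6, and partner B is `C[C:8](C)=[CH:3]C(=O)N(C)C`, which bears C3 and C8.

The step drawn here, read from left to right, is a 1,3-dipolar cycloaddition of a diazo compound to an alkene.

Two bonds form, C6-C3 and N5-C8. C6-N2 drops to a single bond, and so does C3-C8. The product has a ring of five atoms, with a double bond between the two nitrogens. When we come to how far each bond has got, the charges are IAO charges and the bond orders are of Wiberg's kind, in the IAO basis, at B3LYP-D3(BJ)/def2-SVP.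

Let us follow the forecaster's reasoning from these structures. The forecaster reasoned that the nucleophilic diazo carbon C6 would attack C3 next to the amide carbonyl, mistaking C3 for the electron-poor end of the double bond, which in this unsaturated amide is the β carbon, C8. The forecaster judged that C6-C3 would form readily at a carbon bearing only a hydrogen and the amide. It reasoned that N5-C8 would trail at a carbon flanked by two methyl groups, with a longer distance at the transition state. It expected C6-C3 to be clearly further along than N5-C8. The forecaster argued that the two methyl groups on C8 would weaken the activation of the double bond and that the amide would be a weak activator. It concluded that both features would push the barrier up.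

Now we turn to the saddle point. The reacting atoms form a ring of five atoms there, and the arrangement is s-cis, with the oxygen of the carbonyl group on C3 on the same side of its bond to C3 as the double bond C3-C8. The optimised structure has 2.27 Å for C6-C3 and 2.20 Å for N5-C8 at the transition state. The forecast of 2.15 Å for C6-C3 was 0.12 Å too short, which counts as a hit. The forecast of 2.45 Å for N5-C8 was 0.25 Å too long. For scale, we write beside these C6-C3 at 1.54 Å at the product end of the path and N5-C8 at 1.50 Å.

How far has each new bond come? The bond order of C6-C3 at the transition state, 0.32, and that of N5-C8, 0.31, are about the same. The blind forecast that C6-C3 would be further along than N5-C8 at the transition state does not hold: N5-C8 and C6-C3 are about equally far along at the transition state. Following the whole path, along the path C6-C3 and N5-C8 change together, and the path has a single stage. Where does the saddle point lie between the two ends? The saddle point is early, and on average the two forming bonds stand at 33% of their change in bond order at the transition state. The motion across it appears as a single imaginary frequency of 445i cm-1, and C6-C3 makes up 57% of the stretching of the two forming bonds in the imaginary mode.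

Next we need energies. Energies are given in electronic energy at ωB97M-V/def2-TZVP//B3LYP-D3(BJ)/def2-SVP in the gas phase and a barrier is counted from the separated molecules, unless something else is named. What does it cost to bend each partner into shape? The electronic distortion energy of partner A at B3LYP-D3(BJ)/def2-SVP in the gas phase, 18.9 kcal/mol, is larger than that of partner B, 9.2 kcal/mol. Against that cost we write an electronic interaction energy of -18.9 kcal/mol between the two distorted partners at the transition state at B3LYP-D3(BJ)/def2-SVP in the gas phase. And the frontier orbitals of the two partners? The gap from the HOMO of partner A to the LUMO of partner B at B3LYP-D3(BJ)/def2-SVP, 5.0 eV, and the gap from the HOMO of partner B to the LUMO of partner A at B3LYP-D3(BJ)/def2-SVP, 5.2 eV, are about the same.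

How high is the climb? The calculation gives a 12.6 kcal/mol barrier at ωB97M-V/def2-TZVP//B3LYP-D3(BJ)/def2-SVP in the gas phase, in electronic energy, above the separated molecules. The blind forecast of 17.0 kcal/mol for the barrier in electronic energy above the separated molecules at ωB97M-V/def2-TZVP//B3LYP-D3(BJ)/def2-SVP in the gas phase was 4.4 kcal/mol too high. Where does the step end? We close the path with a -42.5 kcal/mol reaction energy at ωB97M-V/def2-TZVP//B3LYP-D3(BJ)/def2-SVP in the gas phase, in electronic energy, between the separate, relaxed molecules of the two sides.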